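`O=[C:8]=[C:3](Cl)Cl.CC(C)(C)[C:4]#[C:7]C`

Notes to self on this step. Look at the reacting atoms and what hangs on them. C3 carries two chlorine atoms and is double-bonded to C8, and C8 carries the oxygen. In the other partner, C4 carries a tert-butyl group and C7 a methyl group, with a triple bond between them. As drawn: `O=[C:8]=[C:3](Cl)Cl.CC(C)(C)[C:4]#[C:7]C>>CC(C)(C)[C:4]1=[C:7](C)[C:3](Cl)(Cl)[C:8]1=O`.

Reading across, C3-C7 forms and C8-C4 forms. That joins C3, C7, C4 and C8 into a four-membered ring, so the carbonyl carbon ends up bonded to the carbon with the tert-butyl group, and the carbon with the two chlorines ends up bonded to the carbon with the methyl group. C3-C8 drops to a single bond. C4-C7, drawn triple on the left, is drawn double on the right. As drawn, from left to right, this step is a [2+2] cycloaddition of a ketene with an alkyne to a cyclobutenone.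

The saddle point and the minima on both sides come from an optimisation at B3LYP-D3(BJ)/def2-SVP. Every other level here is a single point on those structures. How high is the barrier at the level of the geometry? What does each single point give? And how far does each one stand from the barrier at the level of the geometry?

Unless the sentence names something else, read every energy as electronic energy at B3LYP-D3(BJ)/def2-SVP in the gas phase and every barrier as measured from the complex of the two partners. The step carries a barrier that comes to 10.8 kcal/mol in electronic energy above the complex of the two partners at B3LYP-D3(BJ)/def2-SVP in the gas phase. The single points start with a barrier that comes to 8.0 kcal/mol in electronic energy above the complex of the two partners at B3LYP-D3(BJ)/6-31G(d)//B3LYP-D3(BJ)/def2-SVP in the gas phase. Next in line comes a barrier that comes to 13.2 kcal/mol in electronic energy above the complex of the two partners at M06-2X/6-311+G(d,p)//B3LYP-D3(BJ)/def2-SVP in the gas phase. The third single point brings a barrier that comes to 7.9 kcal/mol in electronic energy above the complex of the two partners at PBE0-D3(BJ)/def2-TZVP//B3LYP-D3(BJ)/def2-SVP in the gas phase. The fourth gives a barrier that comes to 14.2 kcal/mol in electronic energy above the complex of the two partners at ωB97M-V/def2-TZVP//B3LYP-D3(BJ)/def2-SVP in the gas phase.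

Now the other end of the path, the ring product `CC1=C(C(C)(C)C)C(=O)C1(Cl)Cl`. The step comes with a -54.0 kcal/mol reaction energy in electronic energy between the minima at the two ends of the path at B3LYP-D3(BJ)/def2-SVP in the gas phase. The single points start with a -57.7 kcal/mol reaction energy in electronic energy between the minima at the two ends of the path at B3LYP-D3(BJ)/6-31G(d)//B3LYP-D3(BJ)/def2-SVP in the gas phase. Next in line comes a -53.5 kcal/mol reaction energy in electronic energy between the minima at the two ends of the path at M06-2X/6-311+G(d,p)//B3LYP-D3(BJ)/def2-SVP in the gas phase. The third brings a -59.5 kcal/mol reaction energy in electronic energy between the minima at the two ends of the path at PBE0-D3(BJ)/def2-TZVP//B3LYP-D3(BJ)/def2-SVP in the gas phase. The fourth gives a -54.5 kcal/mol reaction energy in electronic energy between the minima at the two ends of the path at ωB97M-V/def2-TZVP//B3LYP-D3(BJ)/def2-SVP in the gas phase.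

Back to the barrier, with the levels in the same order. To begin, set against B3LYP-D3(BJ)/def2-SVP, B3LYP-D3(BJ)/6-31G(d)//B3LYP-D3(BJ)/def2-SVP lowers the barrier, counted from the complex of the two partners, by 2.8 kcal/mol; both barriers are in electronic energy in the gas phase. Next, set against B3LYP-D3(BJ)/def2-SVP, M06-2X/6-311+G(d,p)//B3LYP-D3(BJ)/def2-SVP raises the barrier, counted from the complex of the two partners, by 2.4 kcal/mol; both barriers are in electronic energy in the gas phase. Third, set against B3LYP-D3(BJ)/def2-SVP, PBE0-D3(BJ)/def2-TZVP//B3LYP-D3(BJ)/def2-SVP lowers the barrier, counted from the complex of the two partners, by 2.9 kcal/mol; both barriers are in electronic energy in the gas phase. Finally, set against B3LYP-D3(BJ)/def2-SVP, ωB97M-V/def2-TZVP//B3LYP-D3(BJ)/def2-SVP raises the barrier, counted from the complex of the two partners, by 3.4 kcal/mol; both barriers are in electronic energy in the gas phase.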